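Start with me at the reactant end of the path, before any bond has started to change. What is on the board? The reaction as drawn is `O=[C:9]=[CH:5]F.CC(C)[CH:2]=[O:1]>>CC(C)[C@H:2]1[C@H:5](F)[C:9](=O)[O:1]1`. On the left you have two molecules, the ketene `O=C=CF` and the aldehyde `CC(C)C=O`, and on the right the single product `CC(C)[C@@H]1OC(=O)[C@H]1F`. As drawn, from left to right, this step is a [2+2] cycloaddition of a ketene with a carbonyl compound to a beta-lactone.

Take the ketene. C9 is its central carbon: it carries a doubly bonded oxygen on one side and the double bond to C5 on the other, and it bears no hydrogen and no further group. What sits on C5? One fluorine and one hydrogen, and the ketene has no other substituent. Now turn to the aldehyde. O1 is its carbonyl oxygen, doubly bonded to C2 and attached to nothing else. C2 bears one hydrogen and an isopropyl group, which is a carbon with two methyl groups on it, and that carbon stands directly next to the carbonyl carbon.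

What has to change to get you from the left side to the right? Compare the connections atom by atom. Two bonds form, and both of them join the two molecules. C5-C2 forms between the fluorine-bearing carbon of the ketene and the carbonyl carbon of the aldehyde. C9-O1 forms between the central carbon of the ketene and the carbonyl oxygen of the aldehyde. Meanwhile, C5-C9 drops to a single bond, and C2-O1 drops to a single bond.

What does that leave you with? Walk around the connections: C2 is joined to C5, C5 to C9, C9 to O1, and O1 to C2, so a ring of four atoms closes. On that ring C2 still carries its hydrogen and its isopropyl group, and C5 still carries its fluorine and its hydrogen. C9 keeps its doubly bonded oxygen, which now stands outside the ring, and O1 is the ring oxygen, bonded to both C2 and C9. As drawn, the product has C2 and C5 as stereocentres, each with its configuration specified.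

Counted from the complex of the two partners, the energies are electronic, at B3LYP-D3(BJ)/def2-SVP in the gas phase; how far a bond has come is measured by the share made of its change in Wiberg bond order from end to end of the path. 15.0 kcal/mol is the barrier, -37.4 kcal/mol the reaction energy. The saddle point in numbers: C5-C2 2.46 Å (bond order 0.22) and C9-O1 1.78 Å (bond order 0.43). On the mean the two forming bonds have come 30% of their way at the saddle point; the 342 steps of its class computed alike show a median of 34%, eight of ten between 29% and 41%: this step lies at the lower edge of that span, within a point of its end. Up to a reaction energy of -30.7 kcal/mol, their median, these steps make up the more downhill half, with saddle points at a median of 32%; the other half at 36%: 4 points apart, the more downhill half the less far along, but step by step the tie is weak (a correlation of +0.33 between reaction energy and progress; under +0.50): in this class the two halves do not part clearly; this step is of the more downhill half. Beside two other classes computed alike, from the most downhill on, each with its median reaction energy and the median of how far the bonds have come at its saddle points: a 1,3-dipolar cycloaddition of a nitrile ylide to an alkene, 166 steps: -61.9 kcal/mol, 23%; this step's class, 342 steps: -30.7 kcal/mol, 34%; a Diels-Alder reaction of an azine with an alkene, 210 steps: -7.0 kcal/mol, 42%. Within 7 points of the median of this step's class: there lie eight of ten or more of its steps, and so much a next step of the class has to allow for. At the more reliable ωB97M-V/def2-TZVP the median reaction energy for the 1,3-dipolar cycloaddition of a nitrile ylide to an alkene would be about -70 kcal/mol in place of -61.9 kcal/mol. At ωB97M-V/def2-TZVP the median reaction energy for the Diels-Alder reaction of an azine with an alkene would be about -13 kcal/mol in place of -7.0 kcal/mol.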